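`C[C:3](=[CH2:5])[N-:8][N+:9]#[C:2]C1CCCC1`

We change one thing on this board: the group on C2. In `[CH2:5]=[C:3](C)[N-:8][N+:9]#[C:2]C1CCCC1` C2 carries a cyclopentyl ring, and in `C=C(C)[N-][N+]#Cc1cccc(F)c1` it carries a 3-fluorophenyl ring; every other atom stays as it was. Let us write out the step for the cyclopentyl member, `C[C:3](=[CH2:5])[N-:8][N+:9]#[C:2]C1CCCC1>>C[C:3]1=[N:8][N:9]=[C:2](C2CCCC2)[CH2:5]1`. The 3-fluorophenyl member goes through the same drawn change.

Now we read the drawing atom by atom. C5 is the methylene end of the open chain, and C2 is the carbon at the other end. The new bond C2-C5 forms between them. So the varied group stands directly on an atom that gains a bond. In the same step, C3-C5 drops to a single bond and N8-C3 rises to a double bond. C2-N9 goes from triple to double as drawn. N8 starts with a negative formal charge and N9 with a positive one, and the drawn product carries neither. The product is a five-membered ring.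

That leaves us three questions for the board. What does the swap on C2 do to the barrier? How far has the new bond come at each transition state? And where does each member end up?

We need a convention for the energies: unless the sentence names something else, read every energy as electronic energy at ωB97M-V/def2-TZVP on geometries from B3LYP-D3(BJ)/def2-SVP in the gas phase and every barrier as measured from the minimum at the reactant end of the path. On the first question, going from the 3-fluorophenyl member to the cyclopentyl member raises the barrier in electronic energy above the minimum at the reactant end of the path at ωB97M-V/def2-TZVP//B3LYP-D3(BJ)/def2-SVP in the gas phase by 1.4 kcal/mol, from 13.5 kcal/mol to 14.9 kcal/mol.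

Next we look at each transition state. The bond to ask about is C2-C5, the new bond on the carbon that carries the varied group. For our reading of that bond, the bond orders are of Wiberg's kind, in the IAO basis, at B3LYP-D3(BJ)/def2-SVP. So how far has it come in each member? In the calculation, the share of its change in bond order that C2-C5 has made at the transition state of the 3-fluorophenyl member, 27%, and that at the transition state of the cyclopentyl member, 26%, are about the same. Where on the path do the two saddle points stand? Here the transition state is early in both members.

Now we go to the end of the path, with each ring closed. The reaction energy in electronic energy between the minima at the two ends of the path at ωB97M-V/def2-TZVP//B3LYP-D3(BJ)/def2-SVP in the gas phase for the cyclopentyl member, -49.5 kcal/mol, is higher than that for the 3-fluorophenyl member, -52.2 kcal/mol.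

We can put another pair of barriers on the board, taken on the geometries' own footing. The first is a 17.9 kcal/mol barrier in electronic energy above the minimum at the reactant end of the path at B3LYP-D3(BJ)/def2-SVP in the gas phase for the cyclopentyl member. The second is a 17.2 kcal/mol barrier in electronic energy above the minimum at the reactant end of the path at B3LYP-D3(BJ)/def2-SVP in the gas phase for the 3-fluorophenyl member.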